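I start with what is drawn. The dipole is `C[CH:3]=[N+:7]=[N-:5]`: C3 carries a methyl group and a hydrogen, N7 sits in the middle, N5 is the terminal nitrogen. The partner is `CC(=O)[C:2]1=[CH:4]C(=O)C=CC1=O`: C2 carries an acetyl group and is joined to a ring carbonyl, C4 carries only a hydrogen and is joined to the other ring carbonyl. Two bonds form, C3-C4 and N5-C2. The reacting atoms make a ring of five atoms at the saddle point, with a carbonyl group s-cis to the reacting double bond beside it. The product is `CC(=O)[C@@]12N=N[C@@H](C)[C@@H]1C(=O)C=CC2=O`.

How high is the climb? The forecaster reasoned that the double bond between three carbonyl groups is very electron poor. It reasoned that C3 is the nucleophilic end of the dipole and that C4 best accepts its electrons. The methyl group on C3 was expected to help further, so the barrier should be low for a cycloaddition. For the reaction energy, the forecaster argued that trading two pi bonds for two sigma bonds should release much energy, and it thought that the fused ring system and the interrupted conjugation of the quinone would take some back.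

Now I need a convention: unless something else is named, an energy here is an electronic energy at ωB97M-V/def2-TZVP on geometries from B3LYP-D3(BJ)/def2-SVP in the gas phase, and a barrier is counted from the separated molecules. With that fixed, the saddle point has a -4.5 kcal/mol barrier in electronic energy above the separated molecules at ωB97M-V/def2-TZVP//B3LYP-D3(BJ)/def2-SVP in the gas phase. On the barrier height, the blind forecast of 9.0 kcal/mol for the barrier in electronic energy above the separated molecules at ωB97M-V/def2-TZVP//B3LYP-D3(BJ)/def2-SVP in the gas phase was 13.5 kcal/mol too high. Across the whole step I find a reaction energy of -37.8 kcal/mol in electronic energy between the separate, relaxed molecules of the two sides at ωB97M-V/def2-TZVP//B3LYP-D3(BJ)/def2-SVP in the gas phase. The blind forecast of -33.0 kcal/mol for the reaction energy in electronic energy between the separate, relaxed molecules of the two sides at ωB97M-V/def2-TZVP//B3LYP-D3(BJ)/def2-SVP in the gas phase was 4.8 kcal/mol too high.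

Next, the kind of energy. With zero-point energy I get a -2.7 kcal/mol barrier in electronic energy with zero-point energy above the separated molecules at ωB97M-V/def2-TZVP//B3LYP-D3(BJ)/def2-SVP in the gas phase. The enthalpy version is a -3.5 kcal/mol barrier in enthalpy above the separated molecules at ωB97M-V/def2-TZVP//B3LYP-D3(BJ)/def2-SVP in the gas phase. The free energy of activation is the free energy of the saddle point minus that of the chosen starting point, thermal and entropic terms included. Here that means an 11.3 kcal/mol barrier in free energy (harmonic, 1 atm) above the separated molecules at ωB97M-V/def2-TZVP//B3LYP-D3(BJ)/def2-SVP in the gas phase. Treating the low modes differently leaves an 11.2 kcal/mol barrier in free energy (low modes after Grimme, 1 atm) above the separated molecules at ωB97M-V/def2-TZVP//B3LYP-D3(BJ)/def2-SVP in the gas phase. Changing the standard state leads to a 9.4 kcal/mol barrier in free energy (harmonic, 1 M) above the separated molecules at ωB97M-V/def2-TZVP//B3LYP-D3(BJ)/def2-SVP in the gas phase.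

Now I move the starting point of the count. From the complex, the same saddle point stands as a 4.4 kcal/mol barrier in electronic energy above the complex of the two partners at ωB97M-V/def2-TZVP//B3LYP-D3(BJ)/def2-SVP in the gas phase. In free energy I commit to a 6.9 kcal/mol barrier in free energy (harmonic, 1 atm) above the complex of the two partners at ωB97M-V/def2-TZVP//B3LYP-D3(BJ)/def2-SVP in the gas phase.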